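In `O=[S@:1](c1ccccc1)[O:6][CH2:8][C:7](Br)=[CH2:3]>>O=[S:1](c1ccccc1)([CH2:3][C:7](Br)=[CH2:8])=[O:6]`, S1 carries a phenyl ring, a doubly bonded oxygen and a single bond to O6, and O6 is joined to the methylene carbon C8. C7, next to C8, bears the bromine and a double bond to the terminal methylene carbon C3. On the right-hand side S1 holds C3 and two doubly bonded oxygens, while the phenyl ring stays on S1 and the bromine stays on C7. Reading across the arrow, the new bond C3-S1 forms, C8-O6 breaks, C7-C8 rises to a double bond, C3-C7 drops to a single bond, and O6-S1 rises to a double bond.

As drawn, from left to right, this step is a [2,3] rearrangement of an allyl sulfinate to an allyl sulfone.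

How high is the saddle point between these two ends? How far does the quoted figure move from one kind of energy to the next, and where does the step end relative to its start?

What follows is electronic energy at ωB97M-V/def2-TZVP on geometries from B3LYP-D3(BJ)/def2-SVP in the gas phase, with each barrier counted from the reactant at its lowest located minimum, wherever nothing else is named. For `C=C(Br)CO[S@](=O)c1ccccc1` going to `C=C(Br)CS(=O)(=O)c1ccccc1`, the calculation finds a 37.5 kcal/mol barrier at ωB97M-V/def2-TZVP//B3LYP-D3(BJ)/def2-SVP in the gas phase, in electronic energy, above the reactant at its lowest located minimum. One and the same saddle point can be quoted in several kinds of energy, and the walk through them starts from this bare electronic figure.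

Zero-point energy enters next, and the step then carries a 36.3 kcal/mol barrier at ωB97M-V/def2-TZVP//B3LYP-D3(BJ)/def2-SVP in the gas phase, in electronic energy with zero-point energy, above the reactant at its lowest located minimum. Going from electronic energy to electronic energy with zero-point energy at B3LYP-D3(BJ)/def2-SVP in the gas phase lowers the barrier, counted from the reactant at its lowest located minimum, by 1.2 kcal/mol. Enthalpy is the next kind, and here the step stands at a 36.0 kcal/mol barrier at ωB97M-V/def2-TZVP//B3LYP-D3(BJ)/def2-SVP in the gas phase, in enthalpy, above the reactant at its lowest located minimum. Going from electronic energy to enthalpy at B3LYP-D3(BJ)/def2-SVP in the gas phase lowers the barrier, counted from the reactant at its lowest located minimum, by 1.5 kcal/mol.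

Free energy comes next, and the harmonic treatment yields a 37.0 kcal/mol barrier at ωB97M-V/def2-TZVP//B3LYP-D3(BJ)/def2-SVP in the gas phase, in free energy (harmonic, 1 atm), above the reactant at its lowest located minimum. Going from electronic energy to free energy (harmonic, 1 atm) at B3LYP-D3(BJ)/def2-SVP in the gas phase moves the barrier, counted from the reactant at its lowest located minimum, by 0.5 kcal/mol: the two values count as about the same. Grimme's treatment of the low modes yields a 36.6 kcal/mol barrier at ωB97M-V/def2-TZVP//B3LYP-D3(BJ)/def2-SVP in the gas phase, in free energy (low modes after Grimme, 1 atm), above the reactant at its lowest located minimum. Going from electronic energy to free energy (low modes after Grimme, 1 atm) at B3LYP-D3(BJ)/def2-SVP in the gas phase moves the barrier, counted from the reactant at its lowest located minimum, by 0.9 kcal/mol: the two values count as about the same.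

The standard state of a free energy for a dissolved species is the fixed reference concentration at which every species is counted. On the concentration scale, the harmonic treatment stands at a 37.0 kcal/mol barrier at ωB97M-V/def2-TZVP//B3LYP-D3(BJ)/def2-SVP in the gas phase, in free energy (harmonic, 1 M), above the reactant at its lowest located minimum. The low-mode treatment on that scale stands at a 36.6 kcal/mol barrier at ωB97M-V/def2-TZVP//B3LYP-D3(BJ)/def2-SVP in the gas phase, in free energy (low modes after Grimme, 1 M), above the reactant at its lowest located minimum.

The step has a reaction energy of -11.8 kcal/mol at ωB97M-V/def2-TZVP//B3LYP-D3(BJ)/def2-SVP in the gas phase, in electronic energy, between the minima at the two ends of the path. The path shows a reaction energy of 2.2 kcal/mol at B3LYP-D3(BJ)/def2-SVP in the gas phase, in electronic energy, between the minima at the two ends of the path.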